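In `C1COC([C:5]#[N+:9][S-:1])O1.C[C:6](CC(F)(F)F)=[O:7]>>C[C@:6]1(CC(F)(F)F)[C:5](C2OCCO2)=[N:9][S:1][O:7]1`, C5 of the nitrile sulfide `[S-:1][N+:9]#[C:5]C1OCCO1` bears a dioxolane ring through the ring carbon that lies between the two ring oxygen atoms, and the carbonyl carbon C6 of the ketone `C[C:6](=[O:7])CC(F)(F)F` bears a methyl group and a methylene group that carries a trifluoromethyl group. The step drawn here, read from left to right, is a 1,3-dipolar cycloaddition of a nitrile sulfide to a carbonyl group. This way round is one of two ways in which these two partners could add; calculation alone does not settle which way such partners take in an experiment. The nitrile sulfide contributes the three-atom chain C5, N9, S1, with a triple bond between C5 and N9, a formal positive charge on N9 and a formal negative charge on S1. The ketone contributes the two atoms of its carbonyl group, C6 and O7, joined by a double bond. Two bonds form, each between an end of the chain and an atom of the carbonyl group: C5-C6 links carbon to carbon, and S1-O7 links sulfur to oxygen. C5-N9 drops to a double bond, and C6-O7 drops to a single bond. The new ring in the product has five members, C6, C5, N9, S1 and O7 in ring sequence, and carries no formal charge. C6 now bears four different groups, the methyl group, the fluorinated side chain, O7 and C5, and is a stereocentre, drawn with one configuration. Electronic energies in the gas phase, barriers from the separated molecules; both levels on geometries from B3LYP-D3(BJ)/def2-SVP. From B3LYP/def2-SVP to B3LYP-D3(BJ)/def2-SVP this step's barrier goes from 21.6 kcal/mol to 11.1 kcal/mol: by -10.5 kcal/mol. The moves of 52 steps computed alike in its class have the median -7.7 kcal/mol; eight of ten are found in the span from -9.1 kcal/mol to -6.0 kcal/mol: this step lies under the lower end of that span. For a next step of this class computed alike, add the class's median to its barrier at B3LYP/def2-SVP and allow 1.7 kcal/mol either way for the barrier at B3LYP-D3(BJ)/def2-SVP: eight of ten or more of the counted steps lay inside. Taken as it is, this step's barrier at B3LYP/def2-SVP misses the one at B3LYP-D3(BJ)/def2-SVP by 10.5 kcal/mol; the sum with the median, 13.9 kcal/mol, is 2.8 kcal/mol off, outside the allowance. The 52 steps counted do not include this step.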